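Start with the bonds that form and break, and keep this drawing in front of you: `[Rh+2:2]<-1<-2<-3<-4(<-[c]5(C)[c]4(C)[c-]1(C)[c]3([c]25C)C)([O:6]C(C)=[O:5])<-[n:1]1c(cc(-c2cc(O)ccc2)cc1-c1ccccc1)-c1scc[cH:3]1>>[Rh+2:2]<-1<-2<-3<-4<-5(<-[c]6(C)[c]5([c]2([c-]4([c]36C)C)C)C)(<-[O:6]=C([OH:5])C)[c:3]2ccsc2-c2cc(-c3cc(O)ccc3)cc([n:1]12)-c1ccccc1`

By the drawing, Rh2-C3 and H3-O5 form, and C3-H3 breaks. The step is a metalation of an aromatic carbon by rhodium, with the proton passed to a bound carboxylate. What sits on the metal? At the start Rh2 holds pentamethylcyclopentadienyl and acetate. Rh2 also holds N1 of a pyridine ring, and that ring carries a phenyl group, a hydroxyphenyl group and a thiophene ring, whose carbon C3 bears H3. The acetate reaches Rh2 through O6, while O5 has no bond to the metal. The energies and coordinates stem from a neural network potential, OrbMol v2. Now for what the drawing leaves open. Does C3 already touch the metal? At the start C3 touches Rh2, though no bond is drawn. Which form counts as the start? The start is the form with one carboxylate arm free, and the cost of getting there from the chelate is left out. This is one step of the cycle, from a complex treated as formed. And the charge? The whole is a cation with one charge, taken without a counterion.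

Now follow the atoms, beginning with the carbon on its way to the metal. Rh2-C3 passes from 2.58 Å through 2.22 Å at the top of the barrier to 2.03 Å. What happens to the hydrogen in transit? In the starting form C3-H3 is 1.08 Å, at the top of the barrier 1.32 Å, and at the top of the barrier H3-O5 is 1.31 Å, in the final form 0.98 Å. The angle C3-H3-O5 is 170° at the top of the barrier, and the angle O6-Rh2-C3 is 97° at the top of the barrier. Does the acetate stay on the metal? Rh2-O6 is 2.07 Å in the starting form, 2.11 Å at the top of the barrier and 2.18 Å in the final form. By the end it has become acetic acid, held through O6, and Rh2, N1 and C3 belong to one new ring with the two carbons that join pyridine to thiophene. Rh2-N1 runs from 2.18 Å through 2.19 Å at the top of the barrier to 2.17 Å, and the angle N1-Rh2-C3 is 78° at the top of the barrier and 79° in the final form.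

What about the energies? OrbMol v2 was fitted to ωB97M-V/def2-TZVPD, and a small network trained at this level on like steps corrected its electronic energies. Take these next figures on one scale. Barriers start from the first minimum, as gas-phase electronic energy. On that scale the path climbs over a 12.6 kcal/mol barrier. The path started from one initial conformer. The step ends 2.0 kcal/mol below its start, and the final form faces a barrier that comes to 14.6 kcal/mol for the way back. One caution stays with these figures. Electronic energies contain no zero-point energy, while a hydrogen moves in this step.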